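Notes on one fork, so I can reread it later. Both channels share a single reactant, `[H]/N=[C:7](/[NH2:9])[C:3](C)(N)O`, and in both the reacting atoms form a ring of four atoms at the saddle point. C3 carries a methyl group, an amino group and a hydroxyl group, and its fourth bond goes to C7. C7 has a double bond to one nitrogen and a single bond to the other, N9, and H9 sits on N9. The same molecule with the atoms of the second channel marked is `[H]/[N:6]=[C:7](/N)[C:3](C)(N)[OH:5]`: the doubly bonded nitrogen is N6, and the hydroxyl oxygen is O5. Both channels also swap one partner on C3.

Channel 1 is `[H]/N=[C:7](/[NH2:9])[C:3](C)(N)O>>C[CH:3](N)O.N=[C:7]=[NH:9]`. The ring holds C3, C7, N9 and H9. C3-H9 forms, N9-H9 breaks, C3-C7 breaks, and C7-N9 rises to a double bond. One bond forms and two break. The molecule comes apart into `C[CH:3](N)O`, where C3 keeps its methyl, amino and hydroxyl groups and carries the former H9 in the place of C7, and `N=[C:7]=[NH:9]`, where C7 has a double bond to each nitrogen.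

Channel 2 is `[H]/[N:6]=[C:7](/N)[C:3](C)(N)[OH:5]>>C[C:3]1(N)[NH:6][C:7]1(N)[OH:5]`. The ring here holds C3, O5, C7 and N6. C3-N6 forms, C7-O5 forms, C3-O5 breaks, and C7-N6 drops to a single bond. Two bonds form and one breaks. Nothing leaves: the product `C[C:3]1(N)[NH:6][C:7]1(N)[OH:5]` is one molecule with a ring of three atoms, C3, N6 and C7. C3 keeps its methyl and amino groups and has N6 in the place of O5, and C7 keeps its amino group and takes on O5.

What is open? How far has each of these bonds come at its saddle point, how high is each barrier, and what sets the two saddle points apart?

The bond orders are of Wiberg's kind, in the IAO basis, at B3LYP-D3(BJ)/def2-SVP on the data set's geometries.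

Take channel 1. Its optimised saddle point shows lengths of 1.57 Å for C3-H9 and 1.21 Å for N9-H9 and 2.31 Å for C3-C7 at the transition state of channel 1. On how far these have come, on average the three forming and breaking bonds stand at 49% of their change in bond order.

Now channel 2. Its four-membered ring shows lengths of 2.40 Å for C3-N6 and 1.71 Å for C7-O5 and 2.28 Å for C3-O5 at the transition state of channel 2. On how far these have come, on average the three forming and breaking bonds stand at 50% of their change in bond order. For the two bonds at O5, C7-O5 at the transition state of channel 2, 1.71 Å, is shorter than C3-O5, 2.28 Å.

How high are the two barriers? Energies are given in electronic energy at B3LYP-D3/TZVP in the gas phase, unless something else is named, and a barrier is counted from the reactant as the data set optimised it on its own. The energies are the RGD1 data set's own, at B3LYP-D3/TZVP; the set assigned each saddle point to its reaction with a trained classifier and reports no path followed from any of them at a DFT level; bond orders and charges are ours, at B3LYP-D3(BJ)/def2-SVP on the data set's geometries.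

In the calculation, from channel 1 to channel 2 the barrier in electronic energy at B3LYP-D3/TZVP in the gas phase (above the reactant as the data set optimised it on its own) goes down by 42.6 kcal/mol, from 97.7 kcal/mol to 55.1 kcal/mol. On the fork itself, channel 2 has the lower barrier of the two channels told here.

And how do the product sides stand? Computed for the two of them, the reaction energy in electronic energy at B3LYP-D3/TZVP in the gas phase (between the molecules of the two sides, each as the data set optimised it on its own) on channel 2, 26.6 kcal/mol, is higher than that on channel 1, 21.0 kcal/mol.

What sets the saddle points apart? One question is how evenly the changing bonds have moved within each channel. The synchronicity at the transition state of channel 1, 0.74, is larger than that at the transition state of channel 2, 0.61.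

Where does each saddle point stand between its reactant and its products? The transition state is central in both channels.

Inside channel 1, which bond has come furthest? At the transition state of channel 1, C3-C7 is further along than N9-H9, and at the transition state of channel 1, C3-H9 is less advanced than N9-H9.

Inside channel 2, which bond has come furthest? C3-O5 is further along than C7-O5 at the transition state of channel 2, and at the transition state of channel 2, C3-N6 is less advanced than C7-O5.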